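The bonds at stake can be read off the drawing, `COc1ccc(C[CH:9]=[O+:2][BH3-:1])cc1>>COc1ccc(C[CH2:9][O:2][BH2:1])cc1`: H1-C9 forms and B1-H1 breaks. The step drawn here, read from left to right, is a hydride shift from boron to carbon in the Lewis adduct of a borane and a carbonyl compound.

Which atoms stand around these two bonds? O2 sits between B1 and C9, and C9-O2 drops to a single bond in the same step. C9 carries one hydrogen of its own and a methylene group that leads to a benzene ring with a methoxy group. B1 keeps two further hydrogens. On the left O2 has a positive and B1 a negative formal charge; on the right both are neutral.

How far is H1 from its two partners at the saddle point? The optimised structure has H1-C9 at 2.09 Å and B1-H1 at 1.24 Å at the transition state. The two ends of the path supply the yardstick, with B1-H1 measuring 1.22 Å at the reactant end of the path and H1-C9 measuring 1.10 Å at the product end of the path.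

How far has each bond changed by then? For this question, note that by bond order is meant the Wiberg bond order in the IAO basis, by charge the IAO charge, at B3LYP-D3(BJ)/def2-SVP. H1-C9 has made 4% of its change in bond order at the transition state, and B1-H1 has made 9% of its change in bond order. On average the two forming and breaking bonds stand at 7% of their change in bond order. Around O2 the structure has C9-O2 with a bond order of 1.51 and B1-O2 with a bond order of 0.55.

Where, then, does the saddle point lie between reactant and product? The transition state is early, and the path runs in one stage.

Does charge gather on H1 or C9 on the way to the saddle point? For H1 the calculation has a charge of -0.02 e on H1 at the reactant end of the path and a charge of -0.03 e on H1 at the transition state. The receiving atom shows a charge of 0.29 e on C9 at the reactant end of the path and a charge of 0.33 e on C9 at the transition state.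

Which motion carries the structure across the saddle point? The saddle point has a single imaginary frequency of 240i cm-1, and H1-C9 makes up 99% of the stretching of the two forming and breaking bonds in the imaginary mode.

How high is the climb? For the energies, the level is ωB97M-V/def2-TZVP//B3LYP-D3(BJ)/def2-SVP in the gas phase, the energies are given in electronic energy and a barrier is counted from the minimum at the reactant end of the path, unless something else is named. The calculation gives a barrier of 14.2 kcal/mol at ωB97M-V/def2-TZVP//B3LYP-D3(BJ)/def2-SVP in the gas phase, in electronic energy, above the minimum at the reactant end of the path.

Where does the step end? Its end comes with a -37.2 kcal/mol reaction energy at ωB97M-V/def2-TZVP//B3LYP-D3(BJ)/def2-SVP in the gas phase, in electronic energy, between the minima at the two ends of the path.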